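Which bonds have to be made and which broken in `[H]/N=N\[N:2]=[CH2:4].C[CH:6](C)[CH2:5][NH2:8]>>[H]/N=N\[NH:2][CH2:4][CH:6](C)C.[NH:8]=[CH2:5]`? Two form, C6-C4 and H8-N2, and two break, C6-C5 and N8-H8. Its class: steps of two public data sets, computed anew, in which bonds between the same elements form, break and change their order in the same pattern.

Now take the molecules one at a time. What is `[H]/N=N\[N:2]=[CH2:4]`? It is an open chain of three nitrogen atoms. The terminal nitrogen carries one hydrogen and a double bond to the middle nitrogen, the middle nitrogen is joined by a single bond to N2, and N2 carries a double bond to C4, a methylene end with two hydrogens. As drawn, N2 bears no hydrogen. And `C[CH:6](C)[CH2:5][NH2:8]`? It is a primary amine. N8 bears two hydrogens, H8 being one of them, and is joined to C5, a methylene carbon. C5 is joined in turn to C6, which bears one hydrogen and two methyl groups.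

What happens at each reacting atom? C6 gives up its bond to C5 and takes C4 as its new partner, with its hydrogen and both methyl groups still on it. H8 leaves N8 and ends on N2. C5-N8 rises to a double bond, and C4-N2 drops to a single bond. The nitrogen-nitrogen double bond of the chain and the single bond from the middle nitrogen to N2 stay as drawn.

What shape do these atoms take at the saddle point? The reacting atoms form a ring of six atoms there: C4, C6, C5, N8, H8 and N2.

Two molecules come out. In `[H]/N=N\[NH:2][CH2:4][CH:6](C)C`, N2 now bears the former H8, and C4 bears C6 with its two methyl groups. The other product is the imine `[CH2:5]=[NH:8]`, where N8 is left with one hydrogen and C5 with its two.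

Barriers from the separated molecules, in electronic energy, in the gas phase, on geometries optimised at B3LYP-D3(BJ)/def2-SVP. This step's barrier reads 71.2 kcal/mol at B3LYP/def2-SVP and 63.5 kcal/mol at B3LYP-D3(BJ)/def2-SVP, a move by -7.7 kcal/mol. That move has a median of -7.2 kcal/mol in its class (88 steps computed alike) and runs from -8.4 kcal/mol to -5.7 kcal/mol in eight of ten: this step lies inside that span. The barrier at B3LYP/def2-SVP with the class's median added came within 1.5 kcal/mol of the barrier at B3LYP-D3(BJ)/def2-SVP in eight of ten or more of these steps: allow for as much on a next step of the class. This step's own sum, 64.0 kcal/mol, misses its barrier at B3LYP-D3(BJ)/def2-SVP by 0.5 kcal/mol: within the allowance; without the median added the miss is 7.7 kcal/mol; this step is itself among the 88 steps counted.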